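`O=[C:6]1[CH:9]=[C:8](c2ccco2)[C@@H:7]1Cl`

Four bonds are at stake, C6-C7, C6-C9, C8-C7 and C9-C8, and all four lie in a single ring of the reactant in this step: `O=[C:6]1[CH:9]=[C:8](c2ccco2)[C@@H:7]1Cl>>O=[C:6]=[CH:9]/[C:8](c1ccco1)=[CH:7]/Cl`. The step drawn here, read from left to right, is an electrocyclic ring opening of a cyclobutenone to a vinylketene. The reactant `O=[C:6]1[CH:9]=[C:8](c2ccco2)[C@@H:7]1Cl` is built on a ring of four carbon atoms, which run C6, C9, C8, C7 around the ring. C6 is the carbonyl carbon: it bears the oxygen and is bonded to C9 and C7. C9 carries one hydrogen and is joined to C8 by the double bond of the ring. C8 carries the substituent, a furan ring attached through the carbon next to the furan oxygen, and is singly bonded to C7. C7 completes the ring at C6; it bears one hydrogen and one chlorine atom and is a stereocentre as drawn.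

C6-C7 breaks, and it is the one bond in this step that breaks. No bond forms between atoms that are apart in the reactant. The four-carbon ring is gone in the product `O=[C:6]=[CH:9]/[C:8](=[CH:7]/Cl)c1ccco1`, an open chain with C6 and C7 at its two ends. C6-C9 rises to a double bond, and C6 now bears just the oxygen and C9, as the central carbon of the ketene unit. C9 still carries its hydrogen, and C9-C8 drops to a single bond. C8-C7 rises to a double bond, which leaves C7 with its hydrogen and chlorine as a drawn alkene end, no longer a stereocentre, with the chlorine trans to C9. The furan ring stays on C8, and none of its bonds is among those that change.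

In this class one molecule passes through the saddle point; level, geometries and harmonic frequencies: B3LYP-D3(BJ)/def2-SVP, gas phase; both barriers count from the reactant at its lowest located minimum. Added here is the change in zero-point energy, the energy that a molecule's vibrations keep even at absolute zero. A correction of -1.7 kcal/mol leads from 22.8 kcal/mol in electronic energy to 21.1 kcal/mol with zero-point energy. 606 reactions counted for the class: a median correction of -1.7 kcal/mol, four in five between -1.9 kcal/mol and -1.5 kcal/mol. Among these reactions a correction of -1.7 kcal/mol brought the electronic barrier to the one with zero-point energy, within a margin of 0.2 kcal/mol, in at least four cases in five. Here: 22.8 kcal/mol less 1.7 kcal/mol leaves 21.1 kcal/mol, against 21.1 kcal/mol computed: 0.0 kcal/mol apart, inside the margin.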